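`C[C:5]1=[C:3](c2ccc(F)cc2)[N:9](C)[C:8](=[O:1])[C:4]1=O`

N9-C8 and C8-C4: where do you find these two bonds on each side of the reaction? Here it is as drawn: `C[C:5]1=[C:3](c2ccc(F)cc2)[N:9](C)[C:8](=[O:1])[C:4]1=O>>C[C:5](/[C:3](c1ccc(F)cc1)=[N:9]/C)=[C:4]=O.[C-:8]#[O+:1]`. As drawn, from left to right, this step is a loss of carbon monoxide from a pyrrole-2,3-dione to an imidoylketene.

Both bonds stand on the left and neither stands on the right, so two bonds break, and both of them end at C8. Do any bonds join atoms that were apart on the left? None do: each bond on the right links atoms already bonded on the left.

What is on the left? One molecule, built on a five-membered ring. In that ring, C8 is a carbonyl carbon with O1 as its oxygen, and its two ring neighbours are N9 and C4. C4 is a second carbonyl carbon, and C5-C3 is the double bond of the ring. N9 carries a methyl group, C3 the fluorophenyl group and C5 a second methyl group.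

What is on the right? Two molecules. One is carbon monoxide, made of C8 and O1. C8-O1 is drawn there as a triple bond, with a formal negative charge on C8 and a formal positive charge on O1. The other is an open chain running from N9 through C3 and C5 to C4. How do its bonds differ from the left side? N9-C3 rises to a double bond, the imine unit of the chain. C5-C3 drops to a single bond. C4-C5 rises to a double bond, and C4 now has two double bonds, one to C5 and one to its oxygen: that is the ketene unit.

The two reaction energies told here are taken between the separate, relaxed molecules of the two sides, as the product side's energy less the reactant side's; everything here is at B3LYP-D3(BJ)/def2-SVP in the gas phase, the geometries and harmonic frequencies too; in this class one molecule becomes two. For this step the calculation gives a reaction energy of 42.9 kcal/mol in electronic energy and of 38.2 kcal/mol with zero-point energy: its correction is -4.7 kcal/mol. Zero-point energy is what vibrations hold even at absolute zero; one molecule ends as two, so some vibrations have turned into free motion, and the product side holds less zero-point energy. Across all classes, over 8,144 computed steps in which one molecule becomes two (none larger than 24 non-hydrogen atoms), the correction has a median of -3.8 kcal/mol, and four in five lie between -5.0 kcal/mol and -2.4 kcal/mol; for a step whose class is not counted, that gives: electronic reaction energy less 3.8 kcal/mol, margin 1.4 kcal/mol. The 226 steps counted for this class have their median correction at -4.8 kcal/mol, and four in five of the corrections lie between -5.1 kcal/mol and -4.6 kcal/mol; this step lies inside that range. For a further step of the class: take 4.8 kcal/mol off its electronic reaction energy to obtain the one with zero-point energy; margin 0.3 kcal/mol (how far that range reaches from its median); such a margin covers the correction alone and says nothing of how accurate either reaction energy is. The coarser rule, worked on this step, gives 39.1 kcal/mol where the calculation has 38.2 kcal/mol: 0.9 kcal/mol apart, inside the coarser rule's margin of 1.4 kcal/mol. By the class's rule the estimate is 42.9 kcal/mol less 4.8 kcal/mol, or 38.1 kcal/mol: a gap of 0.1 kcal/mol to the computed 38.2 kcal/mol, inside that rule's margin of 0.3 kcal/mol; of the two the class's rule lands nearer. On the same geometries the more reliable ωB97M-V/def2-TZVP gives this step an electronic reaction energy of +32.3 kcal/mol.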